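`C[C:1](=[CH2:3])[C-:6](c1ccc([N+](=O)[O-])cc1)[N+:7](C)=[CH2:9]>>C[C:1]1=[C:6](c2ccc([N+](=O)[O-])cc2)[N:7](C)[CH2:9][CH2:3]1`

`CCC[C-:6]([C:1](C)=[CH2:3])[N+:7](C)=[CH2:9]>>CCC[C:6]1=[C:1](C)[CH2:3][CH2:9][N:7]1C`

Each of the two reactions drawn here, read from left to right, is a 1,5-electrocyclisation of a C-vinyl azomethine ylide.

The 4-nitrophenyl member and the propyl member differ in one group, the one on C6. In the 4-nitrophenyl member, C6 carries a benzene ring through one of its ring carbons, with a nitro group at the ring position opposite that attachment. In the propyl member, it carries a straight chain of three carbons. Everything else is common to both. Each starting molecule has an open chain of five atoms, C3, C1, C6, N7 and C9, drawn with a formal negative charge on C6 and a formal positive charge on N7. C3 is a methylene end doubly bonded to C1, and C1 also bears a methyl group. C9 is a methylene end doubly bonded to N7, and N7 also bears a methyl group. The two methylene ends join: C9-C3 forms, and this new bond closes the ring. No bond breaks. C1-C3 drops to a single bond, N7-C9 drops to a single bond, and C6-C1 rises to a double bond. The changed group sits on C6, the middle atom of the chain. C6 takes no new partner and stands two bonds from each end of the new bond. Each product is a neutral five-membered ring of four carbons and one nitrogen, and it keeps both methyl groups and the changed group as substituents.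

The level and the medium stay the same throughout: B3LYP-D3(BJ)/def2-SVP, in the gas phase; which barrier is the lower is said only for gaps over 1.0 kcal/mol; each structure is optimised at B3LYP-D3(BJ)/def2-SVP, and the harmonic frequencies are computed on it at the same level; the two barriers have the same kind of zero: the reactant at its lowest located minimum; for the free energies every molecule counts as an ideal gas at 1 atm and 298.15 K.

For the 4-nitrophenyl member the barrier in electronic energy is 12.6 kcal/mol, for the propyl member it is 8.8 kcal/mol; the propyl member's is the lower by 3.8 kcal/mol.

In free energy, the 4-nitrophenyl member has a barrier of 12.8 kcal/mol and the propyl member one of 8.6 kcal/mol, a gap of 4.2 kcal/mol with the propyl member as the lower.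

Going from electronic energy to free energy, the barrier of the 4-nitrophenyl member moves by +0.2 kcal/mol, that of the propyl member by -0.2 kcal/mol: the gap (the propyl member's barrier less the 4-nitrophenyl member's) goes from -3.8 kcal/mol to -4.2 kcal/mol and so moves by 0.4 kcal/mol.

With 141 pairs of 99 reactions of this class counted, a barrier's move has a median size of 0.3 kcal/mol, a gap's move one of 0.3 kcal/mol, and eight of ten gaps move by no more than 0.5 kcal/mol; among the 72 pairs with a called gap in electronic energy the order is the same in free energy for 69, the other way round for none and too close to call for 3; this pair is among those counted.

As for a further pair of this class, take the gap in electronic energy as the estimate of the gap in free energy, usually to within 0.5 kcal/mol; the barriers themselves move no further in this class: 0.3 kcal/mol in the median against 0.3 kcal/mol; these numbers leave aside how near the harmonic treatment comes to the truth.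

Here the gap moves by 0.4 kcal/mol, which is within the allowance of 0.5 kcal/mol; the propyl member has the lower barrier in electronic energy and in free energy alike: the order holds.

How often such an estimate holds was counted on some computed cases of the class; for further cases it may hold less often.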